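What I look at first is what is drawn. The hydrogen member is `[CH:9]#[N+:6][O-:4].CC(C)(C)[C:3]#[CH:2]>>CC(C)(C)[c:3]1[o:4][n:6][cH:9][cH:2]1`, and the chloro member is `Cl[C:9]#[N+:6][O-:4].CC(C)(C)[C:3]#[CH:2]>>CC(C)(C)[c:3]1[o:4][n:6][c:9](Cl)[cH:2]1`. Both use the same alkyne, `[CH:2]#[C:3]C(C)(C)C`, where C3 carries the tert-butyl group and C2 carries a hydrogen. In the nitrile oxide `[CH:9]#[N+:6][O-:4]`, C9 is triple-bonded to N6, and N6 carries O4, with a formal plus on nitrogen and a formal minus on oxygen. The chloro version, `[O-:4][N+:6]#[C:9]Cl`, is drawn the same way. The one change is the group on C9: a hydrogen in one member, a chlorine in the other. C9 is itself a reacting atom, and the changed group is bonded straight to it.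

Two bonds form in the same step: C9-C2 and O4-C3. That closes a five-membered ring with N6 between O4 and C9, as in `CC(C)(C)[c:3]1[cH:2][cH:9][n:6][o:4]1`. The group on C9 stays in place and ends up on the ring, next to N6 and C2.

From the structures one would expect chlorine on C9 to act in two opposing ways. The forecaster reasoned, mistakenly, that its lone pairs would stiffen the nitrile oxide and make bending it cost more; in fact chlorine on the carbon makes a nitrile oxide easier to bend. The forecaster expected its size to bring it close to the hydrogen on C2 as the new bond forms. The forecaster also reasoned that its inductive pull should lower the orbitals of the nitrile oxide and help them mix with those of the alkyne. The forecaster concluded that the supposed bending penalty and the size of chlorine would outweigh this help, so the hydrogen member should react through the lower barrier. The forecaster judged that the help would partly offset the penalty, and it guessed the size of the gap on that footing.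

The level is ωB97M-V/def2-TZVP//B3LYP-D3(BJ)/def2-SVP in the gas phase, the energies are given in electronic energy and a barrier is counted from the separated molecules, unless something else is named. On the ordering of the two barriers, the blind forecast that the hydrogen member would have the lower barrier does not hold: the barrier in electronic energy above the separated molecules at ωB97M-V/def2-TZVP//B3LYP-D3(BJ)/def2-SVP in the gas phase for the hydrogen member, 15.1 kcal/mol, is higher than that for the chloro member, 9.8 kcal/mol. The blind forecast of 1.5 kcal/mol for the gap by which the hydrogen member would lie below the other, both barriers taken in electronic energy above the separated molecules at ωB97M-V/def2-TZVP//B3LYP-D3(BJ)/def2-SVP in the gas phase, came out 6.8 kcal/mol too large.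

For the change on C9, the barrier in electronic energy above the separated molecules at ωB97M-V/def2-TZVP//B3LYP-D3(BJ)/def2-SVP in the gas phase of the chloro member lies 5.3 kcal/mol below that of the hydrogen member.

Now the two transition states. Bond orders are Wiberg bond orders in the IAO basis, at B3LYP-D3(BJ)/def2-SVP. Taking C9-C2 on the changed carbon and then O4-C3 at the oxygen end, the two members are about the same in the mean share of their change in bond order that the two forming bonds have made, the share of its change in bond order that C9-C2 has made, the share of its change in bond order that O4-C3 has made and the synchronicity, all at the transition state. As for the place along the path, the transition state is early in both members.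

At the end of the step, with the ring closed in both members, the reaction energy in electronic energy between the separate, relaxed molecules of the two sides at ωB97M-V/def2-TZVP//B3LYP-D3(BJ)/def2-SVP in the gas phase for the hydrogen member, -86.6 kcal/mol, is higher than that for the chloro member, -97.4 kcal/mol. A second pair of barriers completes the comparison: the barrier in electronic energy above the separated molecules at B3LYP-D3(BJ)/def2-SVP in the gas phase for the hydrogen member, 10.1 kcal/mol, is higher than that for the chloro member, 4.5 kcal/mol.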